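`[H]/N=[C:5](/[O:2][CH:1]=C)[N:4](N)O`

Start with what sits on the reacting atoms, and you find a vinyl group on O2, with C1 as its oxygen-bound carbon, while C5 carries an imine nitrogen and N4 carries an amino group and a hydroxyl group: `[H]/N=[C:5](/[O:2][CH:1]=C)[N:4](N)O>>N=[C:5]=[O:2].C=[CH:1][N:4](N)O`. A class here gathers steps in which the same bonds change; in this step a carbon-nitrogen bond forms, a carbon-nitrogen bond breaks, a carbon-oxygen bond breaks and a carbon-oxygen single bond becomes a double bond; its fellow members are steps that start from one molecule, from two public data sets, recomputed here. For the class it counts which bonds change and which of them share an atom, nothing else in the molecule; no member has more than 10 non-hydrogen atoms.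

What is this molecule? It is an isourea: C5 has three heteroatoms on it, with a double bond to the imine nitrogen and single bonds to O2 and N4. C1 has a double bond to its terminal methylene carbon. N4 has three single bonds, to C5, to the amino nitrogen and to the hydroxyl oxygen, and you will see that it bears no hydrogen. Which bonds change? N4-C1 forms. C1-O2 breaks. N4-C5 breaks. C5-O2 rises to a double bond. Which atoms take part? You have four of them, C1, O2, C5 and N4, and at the saddle point they form a ring of four atoms. Where does that leave you? With two molecules. One is isocyanic acid, in which C5 bears double bonds to O2 and to the nitrogen. The other is the vinyl compound in which C1 bears N4.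

Barriers from the minimum at the reactant end of the path, in electronic energy, in the gas phase, on geometries optimised at B3LYP-D3(BJ)/def2-SVP. The barrier of this step: 53.4 kcal/mol at B3LYP/def2-SVP; 52.0 kcal/mol at B3LYP-D3(BJ)/def2-SVP; the move, -1.4 kcal/mol. Over 128 steps of the class, computed alike, that change has a median of -0.9 kcal/mol; its middle eight tenths run from -2.0 kcal/mol to -0.4 kcal/mol: this step lies inside that span. A median move of -0.9 kcal/mol is less than the scatter around it: the allowance counts for more than the median; the barrier at B3LYP-D3(BJ)/def2-SVP of a next step computed alike is estimated by its barrier at B3LYP/def2-SVP with the class's median added, give or take 1.1 kcal/mol: in the class itself that held for eight of ten or more of the steps. This step's own barriers, 53.4 kcal/mol at B3LYP/def2-SVP and 52.0 kcal/mol at B3LYP-D3(BJ)/def2-SVP, differ by 1.4 kcal/mol; once the median is added the distance is 0.5 kcal/mol (the sum: 52.5 kcal/mol): within the allowance. This step is itself among the 128 steps counted.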